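A first look at `COC(=O)C[C:5](C)([CH3:9])[N+:7](C)(C)[O-:6]>>COC(=O)C[C:5](C)=[CH2:9].C[N:7](C)[OH:6]` falls on O6, the negatively charged oxygen on the positively charged nitrogen N7. The step drawn here, read from left to right, is a Cope elimination. N7 bears two methyl groups besides O6, and its remaining bond goes to C5. C5 is a fully substituted carbon: it bears N7, the methyl carbon C9, a second methyl group and a methylene that leads to the ester group. On the product side C5 and C9 share a double bond, and O6 carries the former H9 in a molecule of its own. Read from the drawing, H9-O6 forms, H9-C9 breaks, C5-N7 breaks, and C9-C5 rises to a double bond.

The forecaster reasoned that O6 would take H9 from C9 within the one molecule and that C5-N7 would break in the same event. The forecaster judged the oxide oxygen to be a reasonably good base. The ester group stands on a neighbouring methylene, away from the reacting atoms. The forecaster assumed that this group would exert a mild inductive influence and would leave the mechanism unchanged. The forecaster thought that the tertiary character of C5 should weaken C5-N7 from the start. The terminal double bond should gain only modest stabilisation. The forecaster reasoned that a tertiary C5 should still bring the barrier down somewhat. The forecaster inferred a single figure for the barrier from these points. At the transition state C5-N7 should be substantially stretched and still unbroken. H9-O6 should be partly formed at that point, and H9-C9 should be correspondingly elongated. The forecaster reasoned that the making and breaking of bonds would stand at comparable stages and that the reaction would be mildly endothermic in electronic energy. The forecaster concluded that the transition state should be central.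

The calculation takes up these questions one at a time. Unless the sentence names something else, read every energy as electronic energy at ωB97M-V/def2-TZVP on geometries from B3LYP-D3(BJ)/def2-SVP in the gas phase and every barrier as measured from the reactant at its lowest located minimum. How high does the path climb from the amine oxide? The computed profile has a 28.2 kcal/mol barrier at ωB97M-V/def2-TZVP//B3LYP-D3(BJ)/def2-SVP in the gas phase, in electronic energy, above the reactant at its lowest located minimum. The blind forecast of 28.0 kcal/mol for the barrier in electronic energy above the reactant at its lowest located minimum at ωB97M-V/def2-TZVP//B3LYP-D3(BJ)/def2-SVP in the gas phase was 0.2 kcal/mol too low, which counts as a hit. For the step as a whole, the calculation adds a reaction energy of 6.3 kcal/mol at ωB97M-V/def2-TZVP//B3LYP-D3(BJ)/def2-SVP in the gas phase, in electronic energy, between the separate, relaxed molecules of the two sides.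

What happens to the bond between carbon and nitrogen? The path opens with C5-N7 measuring 1.60 Å at the reactant end of the path, and the optimised saddle point has C5-N7 measuring 2.23 Å at the transition state. The forecast of 2.00 Å for C5-N7 was 0.23 Å too short. The migrating hydrogen starts on carbon, with H9-C9 measuring 1.10 Å at the reactant end of the path, and the saddle point has H9-C9 measuring 1.28 Å at the transition state. On the oxygen side, the same structure has H9-O6 measuring 1.33 Å. The forecast of 1.25 Å for H9-O6 was 0.08 Å too short, which counts as a hit. The other end of the path has H9-O6 measuring 0.97 Å at the product end of the path.

Lengths alone leave the electronic side open, and bond orders and charges come next. The charges are IAO charges and the bond orders are of Wiberg's kind, in the IAO basis, at B3LYP-D3(BJ)/def2-SVP. The hydrogen in transit shows a bond order of 0.36 for H9-O6 at the transition state and a bond order of 0.53 for H9-C9. The heavy-atom framework shows a bond order of 0.34 for C5-N7 and a bond order of 1.31 for C9-C5. The bond order of H9-C9 at the transition state, 0.53, is larger than that of C5-N7, 0.34.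

The oxide end of the molecule comes next, with -0.70 e on O6 at the reactant end of the path and -0.50 e on O6 at the transition state. Its nitrogen has 0.27 e on N7 at the reactant end of the path and 0.09 e on N7 at the transition state. The migrating hydrogen has 0.16 e on H9 at the reactant end of the path and 0.23 e on H9 at the transition state. The carbon that gives it up has -0.40 e on C9 at the reactant end of the path and -0.44 e on C9 at the transition state. Its neighbour in the new double bond has 0.14 e on C5 at the reactant end of the path and 0.10 e on C5 at the transition state.

How far have the bonds come at the saddle point? H9-O6 has made 43% of its change in bond order, and H9-C9 has made 44% of its change in bond order. H9-C9 and H9-O6 are about equally far along at the transition state, and along the path H9-C9 and H9-O6 change together. For the bond to nitrogen, C5-N7 has made 60% of its change in bond order at the transition state. On average the three forming and breaking bonds stand at 49% of their change in bond order, and the structure has a synchronicity of 0.89 at the transition state. Along the path the bonds change in one stage. The blind forecast that the transition state would be central holds: the saddle point is central.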